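Notes to self on the oxadiazolone step. The forecaster saw the structures, the bonds that change, the level and the medium, and it saw no number of the calculation. The step as drawn: `O=[c:6]1[o:3][c:1](-c2ccccc2)[n:4][n:2]1C(F)F>>O=[C:6]=[O:3].FC(F)[N-:2][N+:4]#[C:1]c1ccccc1`. The step drawn here, read from left to right, is a loss of carbon dioxide from a 1,3,4-oxadiazol-2(3H)-one to a nitrile imine.

Reading the drawing: the ring has five atoms, C1, O3, C6, N2 and N4. C1 carries the phenyl ring, N2 carries the difluoromethyl group, and C6 carries the exocyclic oxygen. C1-O3 and N2-C6 break, so C6 leaves with both of its oxygens as carbon dioxide. What stays behind is the chain of C1, N4 and N2, drawn with a positive charge on N4 and a negative charge on N2.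

From these structures the forecaster reasoned that C1-O3 should be the more stretched bond at the transition state. It reasoned that breaking this bond would build positive character at C1, which the phenyl ring should stabilise. The forecaster argued that N2-C6 would be reluctant to let go, since an amide-type bond to a carbonyl carbon should have partial double-bond character. The forecaster reasoned that a high-energy dipole would make the fragmentation electronically costly, and it expected the release of carbon dioxide to soften that cost in free energy. It inferred its barrier from that balance. The forecaster pictured the transition state as central, since neither bond should be close to broken there, while both should stand beyond normal single-bond lengths.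

Now the calculation. The saddle point comes with a single imaginary frequency of 256i cm-1. The path has a single stage.

How stretched are the two bonds? The bond between C1 and O3 starts from a C1-O3 distance of 1.37 Å at the reactant end of the path and arrives at a C1-O3 distance of 2.40 Å at the transition state. The forecast of 2.15 Å for C1-O3 was 0.25 Å too short. The bond between N2 and C6 starts from an N2-C6 distance of 1.39 Å at the reactant end of the path and arrives at an N2-C6 distance of 1.70 Å at the transition state. The forecast of 1.85 Å for N2-C6 was 0.15 Å too long, which counts as a hit.

Next, how far has each bond come in electronic terms? By bond order is meant the Wiberg bond order in the IAO basis, by charge the IAO charge, at B3LYP-D3(BJ)/def2-SVP. The saddle point has a C1-O3 bond order of 0.13 at the transition state beside an N2-C6 bond order of 0.58. Elsewhere in the ring the same structure has a C1-N4 bond order of 2.24 and a C6-O3 bond order of 1.59. The oxygen that leaves with C6 starts with a charge of -0.30 e on O3 at the reactant end of the path and arrives at a charge of -0.51 e on O3 at the transition state. C1-O3 has covered 88% of the way to its product bond order, and N2-C6 has covered 48% of the way to its product bond order. On average the two breaking bonds stand at 68% of their change in bond order. The motion at the saddle point tells the same kind of thing: of the stretching of the two breaking bonds in the imaginary mode, C1-O3 makes up 64%. The blind forecast that the transition state would be central does not hold: the saddle point is late.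

Last, how high is the climb? The level is ωB97M-V/def2-TZVP//B3LYP-D3(BJ)/def2-SVP in the gas phase and the energies are given in free energy (harmonic, 1 atm), unless something else is named; a barrier is counted from the reactant at its lowest located minimum. For the two sides of the step, the calculation has a 27.5 kcal/mol reaction energy in free energy (harmonic, 1 atm) between the separate, relaxed molecules of the two sides at ωB97M-V/def2-TZVP//B3LYP-D3(BJ)/def2-SVP in the gas phase. A side note on continuum models of two solvents comes next. Going from the gas phase to the SMD (solvation model based on density) continuum model of toluene at B3LYP-D3(BJ)/def2-SVP, in electronic energy, lowers the barrier, counted from the reactant at its lowest located minimum, by 1.9 kcal/mol. Going from the gas phase to the SMD (solvation model based on density) continuum model of acetonitrile at B3LYP-D3(BJ)/def2-SVP, in electronic energy, lowers the barrier, counted from the reactant at its lowest located minimum, by 3.3 kcal/mol. Back to the barrier itself, across the functionals: with the saddle point and the minima on both sides kept as optimised at B3LYP-D3(BJ)/def2-SVP, the barrier in free energy (harmonic, 1 atm) above the reactant at its lowest located minimum in the gas phase comes to 45.6 kcal/mol at B3LYP-D3(BJ)/def2-SVP, 49.6 kcal/mol at M06-2X/def2-TZVP, 52.0 kcal/mol at PBE0-D3(BJ)/def2-SVP, 49.7 kcal/mol at PBE0-D3(BJ)/def2-TZVP and 50.3 kcal/mol at ωB97M-V/def2-TZVP. The blind forecast of 39.0 kcal/mol for the barrier in free energy (harmonic, 1 atm) above the reactant at its lowest located minimum at ωB97M-V/def2-TZVP//B3LYP-D3(BJ)/def2-SVP in the gas phase was 11.3 kcal/mol too low.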